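The bonds that have to be made and broken are read from the labelled reaction, `C[c:1]1[n:9][n:8](Cc2ccccc2)[c:2](=O)[o:6]1>>C[C:1]#[N+:9][N-:8]Cc1ccccc1.O=[C:2]=[O:6]`.

The step drawn here, read from left to right, is a loss of carbon dioxide from a 1,3,4-oxadiazol-2(3H)-one to a nitrile imine.

The reactant, `C[c:1]1[n:9][n:8](Cc2ccccc2)[c:2](=O)[o:6]1`, is built on a five-membered ring whose atoms run C1, N9, N8, C2, O6 and close back on C1. C1 carries the methyl group and is joined in the ring to N9 and O6. N9 carries no substituent and stands between C1 and N8. N8 carries the benzyl group, a methylene carbon joined to a phenyl ring, and links N9 to C2. C2 is the carbonyl carbon of the ring: it holds an exocyclic oxygen and is bonded to N8 and O6. O6 is the ring oxygen between C2 and C1.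

Two bonds of the ring break: C1-O6 and N8-C2. These two cuts part the ring into two fragments, one holding C2, O6 and the exocyclic oxygen, the other holding C1, N9 and N8 with the methyl and benzyl groups. No bond is drawn between atoms that were not already joined. The methyl and benzyl groups take no part in any of the bond changes.

C2-O6 rises to a double bond, and C2 now stands in `O=C=O` with two double bonds to oxygen. C1-N9 rises to a triple bond in `C[C:1]#[N+:9][N-:8]Cc1ccccc1`: C1 now bears only the methyl group and N9, N9 carries a formal positive charge, and N8, bonded to N9 and the benzyl group, carries a formal negative charge. The charges on N9 and N8 cancel, and each side of the arrow is neutral overall.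

In this class one molecule passes through the saddle point; level, geometries and harmonic frequencies: B3LYP-D3(BJ)/def2-SVP, gas phase; both barriers count from the reactant at its lowest located minimum.

Zero-point energy is what a molecule's vibrations keep at absolute zero; a barrier takes in its change from starting point to saddle point.

53.3 kcal/mol in electronic energy, 50.0 kcal/mol with zero-point energy: a correction of -3.3 kcal/mol.

83 reactions counted for the class: a median correction of -3.3 kcal/mol, four in five between -3.6 kcal/mol and -3.0 kcal/mol.

Among these reactions a correction of -3.3 kcal/mol brought the electronic barrier to the one with zero-point energy, within a margin of 0.3 kcal/mol, in at least four cases in five.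

For this reaction the median correction gives 50.0 kcal/mol, the computed barrier 50.0 kcal/mol: a gap of 0.0 kcal/mol, inside the margin.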